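`C/[N+:8]([CH2-:4])=[CH:1]\C.CO[C:7]#[C:5]C`

Five atoms make the ring in which the bonds change: C1, N8 and C4 on one side, C5 and C7 on the other. I write the step down as drawn: `C/[N+:8]([CH2-:4])=[CH:1]\C.CO[C:7]#[C:5]C>>CO[C:7]1=[C:5](C)[C@H:1](C)[N:8](C)[CH2:4]1`. The step drawn here, read from left to right, is a 1,3-dipolar cycloaddition of an azomethine ylide to an alkyne.

I start on the left. N8 carries a methyl group and a formal positive charge. C4 is a methylene end, bonded to N8, with a formal negative charge. C1 is double-bonded to N8 and carries a methyl group and one hydrogen. That is the first partner read.

Now the second partner. C5 and C7 are joined by a triple bond. C7 carries the methoxy group. C5 carries a methyl group. Nothing else in that molecule is drawn as changing.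

Now the right-hand side. The ring is closed, and its members in sequence are N8, C4, C7, C5 and C1. The formal charges are gone. N8 keeps its methyl group and has three single bonds. C7 keeps the methoxy group, and C5 keeps its methyl group. C1 is drawn as a stereocentre, with its methyl group and its hydrogen.

So I can name the changes. Two bonds form: C1-C5 and C4-C7. C1-N8 drops to a single bond. C5-C7 drops to a double bond. That settles the drawing, and the rest has to come from the calculation.

I fix my terms now. What follows is electronic energy at B3LYP-D3(BJ)/def2-SVP in the gas phase wherever nothing else is named, with each barrier counted from the complex of the two partners. Charges are IAO charges and bond orders are Wiberg bond orders in the IAO basis.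

Where on the path does the transition state lie? The transition state lies at 20% of the stretch of the path in which the bonds change.

I look at the pairs C1 with C5 and C4 with C7. Once 20% of the stretch of the path in which the bonds change lies behind, the electronic energy at B3LYP-D3(BJ)/def2-SVP in the gas phase has come to 5.3 kcal/mol above the complex of the two partners; C1-C5 measures 2.80 Å (bond order 0.11), C4-C7 measures 2.50 Å (0.15).

How high is the barrier? The calculation gives a barrier of 5.3 kcal/mol at B3LYP-D3(BJ)/def2-SVP in the gas phase, in electronic energy, above the complex of the two partners. Beside it stands a barrier of 4.9 kcal/mol at ωB97M-V/def2-TZVP//B3LYP-D3(BJ)/def2-SVP in the gas phase, in electronic energy, above the complex of the two partners.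

How far have the two forming bonds changed at the transition state? At the transition state the two forming bonds stand, on average, at 13% of their change in bond order; under 40% counts as early and over 60% as late, so it is early; the per cent of the stretch measures something else, the place on the way.

The path runs in one stage.

I go on along the path and check C1-C5 and C4-C7 again. Once 74% of the stretch of the path in which the bonds change lies behind, the electronic energy at B3LYP-D3(BJ)/def2-SVP in the gas phase has come to 33.0 kcal/mol below the complex of the two partners; C1-C5 measures 2.15 Å (bond order 0.68), C4-C7 measures 1.65 Å (0.88). The point at 74% of that stretch is not the path's end: its energy stands 48.5 kcal/mol above the minimum at the product end of the path. The step as a whole has a reaction energy of -81.5 kcal/mol at B3LYP-D3(BJ)/def2-SVP in the gas phase, in electronic energy, between the minima at the two ends of the path.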